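I start where the forecaster started. It could see the structures, the bonds that change, the level and the medium. It could see no number from the calculation. I write the reaction down as drawn: `COC(=O)[c:9]1o[cH:4][cH:6][cH:2]1.COC(=O)OC[CH:5]=[O:1]>>COC(=O)OC[C@H:5]1[C@@H:4]2O[C@@:9](C(=O)OC)([CH:2]=[CH:6]2)[O:1]1`.

As drawn, from left to right, this step is a hetero-Diels-Alder reaction of a diene with a heterodienophile.

Partner A is `COC(=O)[c:9]1[cH:2][cH:6][cH:4]o1`, which bears C2, C4, C6 and C9, and partner B is `COC(=O)OC[CH:5]=[O:1]`, which bears O1 and C5.

I read the atoms one at a time. In partner A, C9 carries the ester group and is bonded to the ring oxygen. C4 is the other carbon bonded to that oxygen, and it carries a hydrogen. C2 and C6 lie between them, C2 next to C9 and C6 next to C4. Partner B ends in an aldehyde group, with C5 double bonded to O1. A methylene on C5 leads on to the carbonate group.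

Two bonds form: C4-C5 and C9-O1. That closes a bridge across the furan ring. In the product, C6-C2 rises to a double bond. C4-C6 and C2-C9 drop to single bonds. C5-O1 drops to a single bond. That settles the bookkeeping.

Now the forecaster's reasoning. The forecaster reasoned that the furan ring would have to give up its ring stabilisation. It reasoned that the ester group on C9 would pull electron density out of the diene. The forecaster judged that the aldehyde would be a reluctant dienophile with no acid to activate it. The forecaster thought the carbonate group would withdraw only inductively. The forecaster concluded that this poor match would be paid for in the barrier.

The lengths came next. The forecaster expected C4-C5 to be the tight contact. It reasoned that C4 would be the more nucleophilic furan terminus and that C5 would be the electrophilic carbon. The forecaster thought C9-O1 would stay much the looser contact. It argued that C9 would have to sacrifice its ester conjugation.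

The look of the saddle point came last. The forecaster expected a late transition state. It reasoned that the furan ring would be substantially disrupted by then and that C4-C5 would already be well advanced.

Now the calculation, item by item. I take the lengths. The optimised saddle point has C4-C5 measuring 1.82 Å at the transition state. The forecast of 2.05 Å for C4-C5 is 0.23 Å longer than the calculated value. The second forming bond comes next, with C9-O1 measuring 2.02 Å. The forecast of 2.45 Å for C9-O1 is 0.43 Å longer than the calculated value. For scale, I look at the far end of the path, which has C4-C5 measuring 1.57 Å at the product end of the path and C9-O1 measuring 1.46 Å.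

How far has each bond come? I fix the meaning of the term. The bond orders are of Wiberg's kind, in the IAO basis and the charges are IAO charges, at B3LYP-D3(BJ)/def2-SVP. The forming bonds appear with C4-C5 with a bond order of 0.63 at the transition state and C9-O1 with a bond order of 0.35. The old framework shows C6-C2 with a bond order of 1.64, C4-C6 with a bond order of 1.17 and C2-C9 with a bond order of 1.21. The carbonyl group shows C5-O1 with a bond order of 1.31. C4-C5 has made 68% of its change in bond order, and C9-O1 has made 40% of its change in bond order. The two forming bonds have made 54% of their change in bond order on average. The blind forecast that the transition state would be late does not hold: the transition state is central. The path has a single stage.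

What about charge? Partner A has given up 0.30 e of charge at the transition state, and partner B has taken up 0.30 e of charge at the transition state.

Then the frontier orbitals. Partner A has the HOMO of partner A at -6.8 eV at B3LYP-D3(BJ)/def2-SVP and the LUMO of partner A at -1.3 eV at B3LYP-D3(BJ)/def2-SVP. Partner B has the HOMO of partner B at -7.3 eV at B3LYP-D3(BJ)/def2-SVP and the LUMO of partner B at -1.0 eV at B3LYP-D3(BJ)/def2-SVP. The gap from the HOMO of partner A to the LUMO of partner B at B3LYP-D3(BJ)/def2-SVP, 5.7 eV, is smaller than the gap from the HOMO of partner B to the LUMO of partner A at B3LYP-D3(BJ)/def2-SVP, 6.0 eV.

Energies are the last question. The setting, unless another is named: electronic energy, ωB97M-V/def2-TZVP//B3LYP-D3(BJ)/def2-SVP, the gas phase, with a barrier measured from the separated molecules. Between the two ends of the step, the calculation gives a 3.5 kcal/mol reaction energy in electronic energy between the separate, relaxed molecules of the two sides at ωB97M-V/def2-TZVP//B3LYP-D3(BJ)/def2-SVP in the gas phase. Now the climb itself. Level after level on the same structures (the saddle point and the minima on both sides, from B3LYP-D3(BJ)/def2-SVP), the barrier in electronic energy above the separated molecules in the gas phase reads 22.7 kcal/mol at B3LYP-D3(BJ)/def2-SVP, 29.0 kcal/mol at B3LYP/6-31G(d), 26.6 kcal/mol at B3LYP-D3(BJ)/def2-TZVP, 19.3 kcal/mol at PBE0-D3(BJ)/def2-SVP and 24.1 kcal/mol at ωB97M-V/def2-TZVP. The blind forecast of 30.0 kcal/mol for the barrier in electronic energy above the separated molecules at ωB97M-V/def2-TZVP//B3LYP-D3(BJ)/def2-SVP in the gas phase lies 5.9 kcal/mol over the calculated value.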